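The forecaster had before it the two drawn molecules, the product, the list of bonds that change, and the statement that the reacting atoms close a ring of six in an endo, s-cis arrangement. It had no geometry, no energy and no bond order. The whole step is `CO[C:9]([CH:4]=[CH2:3])=[CH2:8].COC(=O)[C:2](Cl)=[CH2:6]>>COC(=O)[C@@:2]1(Cl)[CH2:3][CH:4]=[C:9](OC)[CH2:8][CH2:6]1`. For the naming, partner A is `[CH2:3]=[CH:4][C:9](=[CH2:8])OC`, which bears C3, C4, C8 and C9, and partner B is `[CH2:6]=[C:2](Cl)C(=O)OC`, which bears C2 and C6. Read off the drawings, partner A is a chain of four carbons, C3, C4, C9 and C8, with a methoxy group on C9. Partner B is an alkene in which C2 bears both a chlorine and a methyl ester group, while C6 is an unsubstituted methylene end. In the product C3-C2 and C8-C6 are new bonds, and the double bond of the ring lies between C4 and C9.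

From these drawings alone the forecaster reasoned that the methoxy group pushes electron density toward the neighbouring terminus C8. It reasoned that the ester and the chlorine pull density out of the alkene and leave C6 as its most electrophilic carbon. C2 was thought to be poorly suited to bonding at the outset of the path. The forecaster concluded that C8-C6 should be the shorter of the two forming bonds at the transition state, and that C3-C2 should be the longer one. For the energy, the forecaster argued that a donor-bearing diene and an activated alkene should meet across a low barrier, and that polar character would bring it down further. The forecaster inferred that the transition state would be early, since one bond would scarcely have started and the diene would still keep its conjugation.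

The optimised saddle point has a single imaginary frequency of 447i cm-1, and the path runs in one stage. The geometry comes next, beginning with the bond at the substituted carbon of partner B. The structure shows C3-C2 measuring 2.80 Å at the transition state. On this distance, the forecast of 2.60 Å for C3-C2 came out 0.20 Å too short. The other forming bond joins the two methylene ends, and the same structure has C8-C6 measuring 2.01 Å. The forecast of 2.05 Å for C8-C6 came out 0.04 Å too long, which counts as a hit. At the far end both contacts have become ordinary single bonds, with C3-C2 measuring 1.53 Å at the product end of the path and C8-C6 measuring 1.53 Å.

Lengths say where the atoms are; how far the bonding has changed is a separate question, and it needs a convention: the charges are IAO charges and the bond orders are of Wiberg's kind, in the IAO basis, at B3LYP-D3(BJ)/def2-SVP. For the two forming bonds, the bond order of C3-C2 at the transition state, 0.13, is smaller than that of C8-C6, 0.49. Within partner A the calculation finds a C3-C4 bond order of 1.70 at the transition state, a C4-C9 bond order of 1.21 and a C9-C8 bond order of 1.36. The alkene of partner B shows a C2-C6 bond order of 1.42. The motion along the imaginary mode is divided unevenly: of the stretching of the two forming bonds in the imaginary mode, C8-C6 makes up 91%. Between the two molecules, partner A has given up 0.23 e of charge at the transition state. Expressed as progress toward the product, C8-C6 has covered 48% of the way to its product bond order at the transition state, while C3-C2 has covered 13% of the way to its product bond order. As a mean, the two forming bonds have made 31% of their change in bond order on average. Concerning the place of the saddle point on the path, the blind forecast that the transition state would be early holds: the transition state is early.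

The energies remain, and their convention has to be fixed once: the level is ωB97M-V/def2-TZVP//B3LYP-D3(BJ)/def2-SVP in the gas phase and the energies are given in electronic energy, unless something else is named; a barrier is counted from the separated molecules. At the level of the geometry the climb can be taken apart into the cost of deforming each molecule and what they recover from one another. In that analysis the 17.9 kcal/mol of electronic energy to distort partner A, the 10.1 kcal/mol of electronic energy to distort partner B and the electronic interaction energy of -21.2 kcal/mol between them add up to the barrier of 6.8 kcal/mol in electronic energy above the separated molecules at B3LYP-D3(BJ)/def2-SVP in the gas phase. The step as a whole comes out with a reaction energy of -50.1 kcal/mol in electronic energy between the separate, relaxed molecules of the two sides at ωB97M-V/def2-TZVP//B3LYP-D3(BJ)/def2-SVP in the gas phase. For the climb itself, the single-point energies on the same geometries yield a barrier of 15.7 kcal/mol in electronic energy above the separated molecules at ωB97M-V/def2-TZVP//B3LYP-D3(BJ)/def2-SVP in the gas phase. Against that value, the blind forecast of 16.0 kcal/mol for the barrier in electronic energy above the separated molecules at ωB97M-V/def2-TZVP//B3LYP-D3(BJ)/def2-SVP in the gas phase came out 0.3 kcal/mol too high, which counts as a hit.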